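In the reaction drawn as `CC(=O)[C:5](=[O:7])[CH2:8][C:6](C)=O>>CC(=O)[C:5]([O:7][C:6](C)=O)=[CH2:8]`, the carbonyl carbon C5 carries an acetyl group, the doubly bonded oxygen O7 and the methylene carbon C8. C8 is joined in turn to C6, the carbonyl carbon of a second acetyl group, which also bears a methyl group. The reactant thus holds three carbonyl groups: two adjacent ones, then the methylene carbon, then the third. In the product, the acetyl group of C6 stands on O7, and C8 is a terminal methylene group doubly bonded to C5, which keeps its own acetyl group. C6 keeps its methyl group and its carbonyl oxygen, and C8 keeps its two hydrogens. One bond forms, C6-O7, and one breaks, C6-C8; C5-C8 rises to a double bond and C5-O7 drops to a single bond. The acetyl group thus moves from carbon to oxygen, and the reacting atoms C5, O7, C6 and C8 form a ring of four atoms at the transition state.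

What would these structures lead one to expect? The forecaster reasoned that a neutral ketone oxygen such as O7 would be a weak nucleophile. It reasoned that the strong C6-C8 bond would have to break with no ionic stabilisation at hand. It expected the neighbouring carbonyl groups to help only a little by spreading charge on C8. The forecaster concluded that these costs would fix the height of the barrier, and it guessed a figure for that height.

The forecaster expected O7 to begin bonding to C6 before C6-C8 was substantially broken. It reasoned that C6 should readily accept a nucleophile, whereas it mistakenly thought that an early release of C8 would leave an unstabilised fragment of carbanion character; such a fragment would in fact be an enolate, stabilised by the carbonyl group at C5. The forecaster expected both changes to happen within one passage over one saddle, with no discrete intermediate. It concluded that the path would run in a single stage, and it expected the transition state to sit near the middle with both bonds partly present.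

Two conventions come with the numbers of the calculation. Barriers are counted from the minimum at the reactant end of the path; unless something else is named they are given in electronic energy, in the gas phase, at B3LYP-D3(BJ)/def2-SVP. The bond orders are of Wiberg's kind, in the IAO basis.

The overall form of the path comes first. The blind forecast that the path would run in one stage holds: the path has a single stage.

The next question is where along this path the saddle stands, and what the atoms look like there. The transition state comes at 47% of the stretch of the path in which the bonds change. To watch at that point are the two bonds at C6, one to O7 and one to C8: 47% into the stretch of the path in which the bonds change, the electronic energy at B3LYP-D3(BJ)/def2-SVP in the gas phase stands at 48.1 kcal/mol above the minimum at the reactant end of the path; C6-O7 is 1.87 Å long (bond order 0.41), C6-C8 is 2.11 Å long (0.38). At the transition state, C6-O7 is less advanced than C6-C8. As for the place of the saddle, the blind forecast that the transition state would be central holds: judged by how far the bond changes have come, the transition state is central.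

How high does that saddle stand? The profile along the path carries a barrier of 48.1 kcal/mol in electronic energy above the minimum at the reactant end of the path at B3LYP-D3(BJ)/def2-SVP in the gas phase. Beside it stands a barrier of 50.7 kcal/mol in electronic energy above the minimum at the reactant end of the path at ωB97M-V/def2-TZVP//B3LYP-D3(BJ)/def2-SVP in the gas phase. The blind forecast of 42.0 kcal/mol for the barrier in electronic energy above the minimum at the reactant end of the path at B3LYP-D3(BJ)/def2-SVP in the gas phase came out 6.1 kcal/mol too low.

What of the sequence of the two bonds at C6? C6-O7 reaches half of its change at 54% of the stretch of the path in which the bonds change, and C6-C8 reaches half of its change at 41% of that stretch. The blind forecast that C6-O7 would change before C6-C8 along the path has the numbers leaning against it: they put C6-C8 ahead, though not by enough on every measure for a firm call.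

The same two bonds are the ones to look at once more beyond the saddle: 98% into the stretch of the path in which the bonds change, the electronic energy at B3LYP-D3(BJ)/def2-SVP in the gas phase stands at 14.5 kcal/mol above the minimum at the reactant end of the path; C6-O7 is 1.42 Å long (bond order 0.90), C6-C8 is 2.58 Å long (0.01). The point at 98% of that stretch is not the path's end: its energy stands 10.2 kcal/mol above the minimum at the product end of the path. The calculation gives a reaction energy of 4.3 kcal/mol in electronic energy between the minima at the two ends of the path at B3LYP-D3(BJ)/def2-SVP in the gas phase.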